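`CC[N:5]=[N+:8]=[N-:2].C[C:9]#[C:1]c1ccccn1>>CC[n:5]1[n:8][n:2][c:9](C)[c:1]1-c1ccccn1`

`C=C[N:5]=[N+:8]=[N-:2].C[C:9]#[C:1]c1ccccn1>>C=C[n:5]1[n:8][n:2][c:9](C)[c:1]1-c1ccccn1`

As drawn, from left to right, either reaction is a 1,3-dipolar cycloaddition of an azide to an alkyne.

The two structures differ at one place: the group on N5 of the azide is ethyl in the ethyl member and vinyl in the vinyl member. In the ethyl member, N5 carries a saturated two-carbon chain; in the vinyl member, it carries a two-carbon group whose carbons are joined by a double bond. This group sits directly on N5, an atom that gains a bond in the reaction. Each azide is a chain of three nitrogens, N5, N8 and N2, with a formal positive charge on the central N8 and a formal negative charge on the terminal N2. Both members share one alkyne: C1 and C9 are joined by a triple bond, C9 carries a methyl group, and C1 carries a pyridine ring through the ring carbon next to the ring nitrogen. Two bonds form in each reaction: N5-C1 and N2-C9. The drawing marks no bond as broken; N8-N2 and C1-C9 remain as bonds of the new ring. Each product is a triazole, a ring of three nitrogens and two carbons. The ring runs N5, N8, N2, C9, C1 and back to N5. In it, N5 bears the ethyl or vinyl group, C1 bears the pyridine ring and C9 bears the methyl group.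

The geometries come from B3LYP-D3(BJ)/def2-SVP for both levels; all barriers here are electronic energies in the gas phase; at 1.0 kcal/mol or less a gap counts as too close to call; for either member a barrier is the height above the separated molecules. The barriers at M06-2X/def2-TZVP are 21.3 kcal/mol for the ethyl member and 23.1 kcal/mol for the vinyl member; between the two lies a gap of 1.8 kcal/mol, the ethyl member being the lower. At ωB97M-V/def2-TZVP the calculation gives 18.4 kcal/mol for the ethyl member and 20.3 kcal/mol for the vinyl member, a gap of 1.9 kcal/mol with the ethyl member as the lower. The barriers move by -2.9 kcal/mol for the ethyl member and by -2.8 kcal/mol for the vinyl member between M06-2X/def2-TZVP and ωB97M-V/def2-TZVP; the gap, the vinyl member's barrier less the ethyl member's, goes from +1.8 kcal/mol to +1.9 kcal/mol: a move of 0.1 kcal/mol. Across 420 counted pairs of 327 reactions in this class, 2.6 kcal/mol is the median size of a barrier's move and 0.1 kcal/mol that of a gap's; eight of ten gaps move by 0.3 kcal/mol or less; among the 229 pairs with a called gap at M06-2X/def2-TZVP the order is the same at ωB97M-V/def2-TZVP for 217, the other way round for none and too close to call for 12; the count holds this pair too. Where a further pair of the class comes in, the gap at M06-2X/def2-TZVP carries over to ωB97M-V/def2-TZVP as it is, within 0.3 kcal/mol in eight cases of ten; a single barrier is another matter: its median move, 2.6 kcal/mol, is at least twice the gap's, 0.1 kcal/mol; none of these numbers says how accurate either level is. Here the gap moves by 0.1 kcal/mol and so lies within the 0.3 kcal/mol that eight of ten keep; the ethyl member has the lower barrier at M06-2X/def2-TZVP and at ωB97M-V/def2-TZVP alike: the order holds.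

How often such an estimate holds was counted on some computed cases of the class; for further cases it may hold less often.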